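In the reaction `COC(=O)[C:7](/[CH:6]=[N:1]/C(OC)OC)=[N+:4]=[N-:3]>>COC(=O)[c:7]1[cH:6][n:1](C(OC)OC)[n:3][n:4]1`, C7 carries two groups: the methyl ester group and the diazo unit, in which N4 is bonded to C7 and N3 is the terminal nitrogen. Formal charges sit on this unit, a positive one on N4 and a negative one on N3. C7 is also bonded to C6, which bears one hydrogen and a double bond to the imine nitrogen N1. N1 in turn carries the dimethoxymethyl group, a carbon with two methoxy groups and one hydrogen. C7 bears no hydrogen in either structure. The step drawn here, read from left to right, is a ring closure of an alpha-diazoimine to a 1,2,3-triazole. The atoms N1, C6, C7, N4 and N3 form an open chain in the reactant, with N1 and N3 at its two ends, so a bond between these two closes a ring of five atoms. That ring is drawn in the product with the ester group still on C7, the hydrogen still on C6 and the dimethoxymethyl group on the ring nitrogen N1. C7 and C6 are its two ring carbons, and N1, N3 and N4 its three ring nitrogens, in the sequence N1, N3, N4, C7, C6. The formal charges of the diazo unit are gone from the drawing. N1-N3 is the new bond. Bond orders are Wiberg bond orders in the IAO basis. In the ring as drawn, N1-C6 and C7-N4 drop to single bonds, and C6-C7 gains double-bond character.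

The bond to follow along the path is N1-N3. Barriers are counted from the minimum at the reactant end of the path; unless something else is named they are given in electronic energy, in the gas phase, at B3LYP-D3(BJ)/def2-SVP. The path has a single stage. Attention goes to N1 and N3. 1% into the stretch of the path in which the bonds change, the electronic energy at B3LYP-D3(BJ)/def2-SVP in the gas phase stands at 5.5 kcal/mol above the minimum at the reactant end of the path; N1-N3 is 2.63 Å long (bond order 0.11). Where does the transition state lie? The transition state lies at 39% of the stretch of the path in which the bonds change. How far has the bond change come at that point? Judged by how far the bond change has come at the transition state, 26% (under 40% early, over 60% late), the transition state is early; the per cent of the stretch says where it lies on the way, which is another measure. How high is the barrier? The calculation gives a barrier in electronic energy above the minimum at the reactant end of the path at B3LYP-D3(BJ)/def2-SVP in the gas phase that comes to 7.9 kcal/mol. Beside it stands a barrier in electronic energy above the minimum at the reactant end of the path at ωB97M-V/def2-TZVP//B3LYP-D3(BJ)/def2-SVP in the gas phase that comes to 9.8 kcal/mol. Where is the new bond between N1 and N3 midway in its change? N1-N3 is half changed at 64% of the stretch of the path in which the bonds change. N1 and N3 are again the atoms to read. 75% into the stretch of the path in which the bonds change, the electronic energy at B3LYP-D3(BJ)/def2-SVP in the gas phase stands at 3.5 kcal/mol above the minimum at the reactant end of the path; N1-N3 is 1.73 Å long (bond order 0.80). At 75% of that stretch the path is not yet at its end: the energy there lies 17.8 kcal/mol above the minimum at the product end of the path. The step has a -14.3 kcal/mol reaction energy in electronic energy between the minima at the two ends of the path at B3LYP-D3(BJ)/def2-SVP in the gas phase.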